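The bonds to be made and broken can be read from `NC(=O)[C@@H:1]1[CH:2]=[CH:9][CH2:4]1>>NC(=O)/[CH:1]=[CH:2]/[CH:9]=[CH2:4]`, and all of them lie among the four labelled carbons C1, C2, C9 and C4. The step drawn here, read from left to right, is an electrocyclic ring opening of a cyclobutene.

The reactant is a cyclobutene with a primary amide group as its one substituent: a four-membered carbon ring that holds one carbon-carbon double bond. Around that ring the labels run C1, C2, C9, C4 and back to C1. C1 is a saturated ring carbon and a stereocentre; it bears one hydrogen and the amide group, whose carbonyl carbon is bonded directly to C1. C2 and C9 are the alkene carbons of the ring, joined by the double bond C2-C9, and each bears one hydrogen. C4 is the ring methylene, bonded to C1 and to C9. The carbonyl carbon, oxygen and nitrogen of the amide group carry no reacting label, and their bonds stay as drawn.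

No pair of atoms that is unbonded in the reactant is bonded in the product, so the making of bonds here lies in the order of bonds already present. The one bond that breaks is C1-C4, the single bond between the amide-bearing carbon and the methylene. C1-C2 rises to a double bond, C9-C4 rises to a double bond, and C2-C9 drops to a single bond. The product is an open-chain butadiene: C1 is no longer a stereocentre and bears the amide group and one hydrogen, and C4 is now a terminal methylene. The new C1-C2 double bond is drawn trans. At the saddle point the amide carbonyl group is s-cis to the forming C1-C2 double bond.

Both barriers count from the reactant at its lowest located minimum, at B3LYP-D3(BJ)/def2-SVP in the gas phase, with geometries and harmonic frequencies of that level; in this class one molecule passes through the saddle point. Zero-point energy is what a molecule's vibrations keep at absolute zero; a barrier takes in its change from starting point to saddle point. 31.7 kcal/mol in electronic energy, 29.9 kcal/mol with zero-point energy: a correction of -1.8 kcal/mol. In the 208 reactions counted for this class the median correction is -1.8 kcal/mol, four in five from -2.1 kcal/mol to -1.6 kcal/mol. For a further reaction of the class: its electronic barrier less 1.8 kcal/mol, margin 0.3 kcal/mol: enough in at least four of five counted reactions. For this reaction the median correction gives 29.9 kcal/mol, the computed barrier 29.9 kcal/mol: a gap of 0.0 kcal/mol, inside the margin.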